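How far does the barrier for losing dinitrogen from a bridged ring system shift when a single group beside the breaking bonds is exchanged, and does any other computed quantity shift along with it?

The cyclopropyl member serves as the drawn case: `C[C@:5]12[C@@H]([N+](=O)[O-])[C@H](C3CC3)[C@H:8]([N:6]=[N:9]1)[N:3]=[N:2]2>>C[C:5]1=[N:9][N:6]=[CH:8][C@@H](C2CC2)[C@@H]1[N+](=O)[O-].[N:3]#[N:2]`. C5 and C8 are the two bridgeheads, and three bridges join them: N2 and N3, N9 and N6, and a bridge of two carbons. Two bonds break, C5-N2 and N3-C8, and the atoms N2 and N3 depart as one molecule. On the way, N2-N3 rises to a triple bond, C5-N9 rises to a double bond, C8-N6 rises to a double bond and N6-N9 drops to a single bond. What stays behind is a six-membered ring, `CC1=NN=C[C@@H](C2CC2)[C@@H]1[N+](=O)[O-]`, beside dinitrogen, `N#N`.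

The two breaking bonds stand in different surroundings as drawn. C5 carries a methyl group and is bonded to the carbon with the nitro group. C8 carries a hydrogen and is bonded to the carbon with the varied group. That group therefore sits one bond from C8 and two bonds from C5. The reactants of the other members are `CC[C@H]1[C@H]2N=N[C@](C)(N=N2)[C@@H]1[N+](=O)[O-]` with an ethyl group, `CC(C)[C@H]1[C@H]2N=N[C@](C)(N=N2)[C@@H]1[N+](=O)[O-]` with an isopropyl group, `CO[C@H]1[C@H]2N=N[C@](C)(N=N2)[C@@H]1[N+](=O)[O-]` with a methoxy group and `C[C@]12N=N[C@H](N=N1)[C@@H](C(F)(F)F)[C@@H]2[N+](=O)[O-]` with a trifluoromethyl group. Three of the five groups, cyclopropyl, ethyl and isopropyl, are hydrocarbon groups. The trifluoromethyl group is also attached through carbon, but that carbon bears three fluorines. The methoxy group alone is attached through oxygen. How high is the barrier in each case, and do the three hydrocarbon groups stand apart from the other two?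

A comparison of heights needs one convention: the setting, unless another is named: electronic energy, ωB97M-V/def2-TZVP//B3LYP-D3(BJ)/def2-SVP, the gas phase; a barrier is measured from the reactant at its lowest located minimum. Beginning with two of the hydrocarbon groups, the barrier in electronic energy above the reactant at its lowest located minimum at ωB97M-V/def2-TZVP//B3LYP-D3(BJ)/def2-SVP in the gas phase for the cyclopropyl member, 11.9 kcal/mol, and that for the ethyl member, 11.9 kcal/mol, are about the same. Setting the two groups with oxygen and fluorine side by side, the barrier in electronic energy above the reactant at its lowest located minimum at ωB97M-V/def2-TZVP//B3LYP-D3(BJ)/def2-SVP in the gas phase for the trifluoromethyl member, 11.1 kcal/mol, is lower than that for the methoxy member, 12.2 kcal/mol. The third hydrocarbon group comes in with an 11.2 kcal/mol barrier in electronic energy above the reactant at its lowest located minimum at ωB97M-V/def2-TZVP//B3LYP-D3(BJ)/def2-SVP in the gas phase for the isopropyl member. Over all five members the calculation places a range of 1.1 kcal/mol between the lowest and the highest value of the barrier in electronic energy above the reactant at its lowest located minimum at ωB97M-V/def2-TZVP//B3LYP-D3(BJ)/def2-SVP in the gas phase in the series.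

Which other quantity is worth setting beside these barriers? The overall energy of the step is the plainest candidate. The drawn case comes to a reaction energy of -37.4 kcal/mol in electronic energy between the separate, relaxed molecules of the two sides at ωB97M-V/def2-TZVP//B3LYP-D3(BJ)/def2-SVP in the gas phase for the cyclopropyl member. Next to it stands a reaction energy of -36.7 kcal/mol in electronic energy between the separate, relaxed molecules of the two sides at ωB97M-V/def2-TZVP//B3LYP-D3(BJ)/def2-SVP in the gas phase for the ethyl member. The third hydrocarbon group gives a reaction energy of -36.5 kcal/mol in electronic energy between the separate, relaxed molecules of the two sides at ωB97M-V/def2-TZVP//B3LYP-D3(BJ)/def2-SVP in the gas phase for the isopropyl member. With oxygen on the ring carbon there is a reaction energy of -37.5 kcal/mol in electronic energy between the separate, relaxed molecules of the two sides at ωB97M-V/def2-TZVP//B3LYP-D3(BJ)/def2-SVP in the gas phase for the methoxy member. With the three fluorines there is a reaction energy of -37.7 kcal/mol in electronic energy between the separate, relaxed molecules of the two sides at ωB97M-V/def2-TZVP//B3LYP-D3(BJ)/def2-SVP in the gas phase for the trifluoromethyl member.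

The next quantity is the geometry of the saddle point, and the question of how far each bond has come needs its measures named: charges are IAO charges and bond orders are Wiberg bond orders in the IAO basis, at B3LYP-D3(BJ)/def2-SVP. On position along the path, the transition state is central in all five members. How evenly do the two breaking bonds stretch? The optimised geometry of the drawn case has 1.84 Å for C5-N2 and 1.77 Å for N3-C8 at the transition state of the cyclopropyl member. There, C5-N2 and N3-C8 are about equally far along at the transition state of the cyclopropyl member. Among the other hydrocarbon groups, N3-C8 at the transition state of the ethyl member, 1.78 Å, is shorter than C5-N2, 1.84 Å, and C5-N2 at the transition state of the isopropyl member, 1.83 Å, is longer than N3-C8, 1.78 Å. C5-N2 and N3-C8 are about equally far along at the transition state of the ethyl member, and C5-N2 and N3-C8 are about equally far along at the transition state of the isopropyl member. The structure with the three fluorines has 1.82 Å for C5-N2 and 1.79 Å for N3-C8 at the transition state of the trifluoromethyl member. At the transition state of the trifluoromethyl member, C5-N2 and N3-C8 are about equally far along. For the group attached through oxygen, C5-N2 at the transition state of the methoxy member, 1.85 Å, is longer than N3-C8, 1.77 Å.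

One further quantity remains, the charge on the two bridgeheads at the saddle point. The bridgehead remote from the varied group offers a reference, with C5 with a charge of 0.16 e at the transition state of the trifluoromethyl member and C5 with a charge of 0.16 e at the transition state of the methoxy member. C8 is the bridgehead bonded directly to the carbon with the varied group. What charge does it carry from member to member? The three hydrocarbon groups give C8 with a charge of 0.02 e at the transition state of the cyclopropyl member, C8 with a charge of 0.02 e at the transition state of the ethyl member and C8 with a charge of 0.02 e at the transition state of the isopropyl member. The other two groups give C8 with a charge of 0.01 e at the transition state of the trifluoromethyl member and C8 with a charge of 0.00 e at the transition state of the methoxy member.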